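On the left of the step stands the terminal alkyne `CCOC[C:7]#[CH:5]`, in which C7 carries an ethoxymethyl group and C5 carries a hydrogen. Beside it stands the sulfenic acid `C[S:9][OH:4]`, in which S9 carries a methyl group and O4 carries H4. On the right stands `CCOC/[CH:7]=[CH:5]/[S@:9](C)=[O:4]`. As drawn, from left to right, this step is a syn addition of a sulfenic acid to an alkyne over five centres, giving the vinyl sulfoxide. On the product side, C7-H4 and C5-S9 are new bonds. O4-H4 is gone: H4 passes from O4 to C7. C7-C5, a triple bond in the alkyne, is a double bond in the product. There, C7 bears the former H4 and the ethoxymethyl group, while C5 bears S9 and one hydrogen. S9 is bonded to its methyl group, C5 and O4, with the sulfur-oxygen bond drawn double, and it is a stereocentre drawn in one configuration. Across the double bond, the ethoxymethyl group and S9 stand on opposite sides, and H4 and S9 stand on the same side. One set of geometries, optimised at B3LYP-D3(BJ)/def2-SVP, serves both levels; each reaction energy is taken between the separate, relaxed molecules of the two sides; all energies are electronic energies in the gas phase. For this step the calculation gives a reaction energy of -27.7 kcal/mol at B3LYP-D3(BJ)/def2-SVP and of -33.8 kcal/mol at B3LYP-D3(BJ)/def2-TZVP, a shift of -6.1 kcal/mol. For this class (289 counted steps), the same change of level shifts the reaction energy by -5.9 kcal/mol in the median, by -6.6 kcal/mol to -4.5 kcal/mol in eight of ten; this step, one of those counted, lies inside that span. Given a further step of the class, take 5.9 kcal/mol off the value at B3LYP-D3(BJ)/def2-SVP, and the result estimates that step's reaction energy at B3LYP-D3(BJ)/def2-TZVP, allowing 1.4 kcal/mol, as far as that span reaches from the median; it is the shift's spread that the margin measures: how near either level comes to the true value is another matter. On this step: -27.7 kcal/mol less 5.9 kcal/mol gives -33.6 kcal/mol; the calculation at B3LYP-D3(BJ)/def2-TZVP has -33.8 kcal/mol; the two values lie 0.2 kcal/mol apart, inside the margin.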